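`CC(=O)[C@@H:7]1[C:3](=O)[O:8][C:4]1=C(C)C`

On the lactone ring, C7 carries an acetyl group and one hydrogen, C4 carries an exocyclic double bond to a carbon bearing two methyl groups, C3 is the ring carbonyl carbon, and O8 is the ring oxygen: `CC(=O)[C@@H:7]1[C:3](=O)[O:8][C:4]1=C(C)C>>CC(=O)[CH:7]=[C:4]=C(C)C.O=[C:3]=[O:8]`. The ring of this lactone has four atoms. The step drawn here, read from left to right, is a loss of carbon dioxide from a 4-alkylidene beta-lactone to an allene. As drawn, C7-C3 and O8-C4 break in the same step. C7-C4 rises to a double bond, and C3-O8 rises to a double bond in the departing carbon dioxide.

The forecaster reasoned that fragmenting a lactone of this ring size would be demanding. It reasoned that the acetyl group should delocalize the carbanion-like character developing on C7. The forecaster expected this help and the exocyclic unsaturation to bring the barrier down somewhat from that of a plain lactone. The forecaster expected the reaction to run downhill from the opening of the small ring and the formation of carbon dioxide, and it reasoned that forming a cumulated diene would take back part of that gain.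

The level is ωB97M-V/def2-TZVP//B3LYP-D3(BJ)/def2-SVP in the gas phase and the energies are given in electronic energy, unless something else is named; a barrier is counted from the reactant at its lowest located minimum. For this saddle point the calculation arrives at a 43.9 kcal/mol barrier in electronic energy above the reactant at its lowest located minimum at ωB97M-V/def2-TZVP//B3LYP-D3(BJ)/def2-SVP in the gas phase. The blind forecast of 28.0 kcal/mol for the barrier in electronic energy above the reactant at its lowest located minimum at ωB97M-V/def2-TZVP//B3LYP-D3(BJ)/def2-SVP in the gas phase was 15.9 kcal/mol too low.

That figure is only one way of quoting the barrier of this saddle point. With vibrations brought in, the first entry is a 41.3 kcal/mol barrier in electronic energy with zero-point energy above the reactant at its lowest located minimum at ωB97M-V/def2-TZVP//B3LYP-D3(BJ)/def2-SVP in the gas phase. The next entry is a 41.8 kcal/mol barrier in enthalpy above the reactant at its lowest located minimum at ωB97M-V/def2-TZVP//B3LYP-D3(BJ)/def2-SVP in the gas phase. Thermal and entropic terms then give a 40.5 kcal/mol barrier in free energy (harmonic, 1 atm) above the reactant at its lowest located minimum at ωB97M-V/def2-TZVP//B3LYP-D3(BJ)/def2-SVP in the gas phase. The treatment of low modes after Grimme gives each vibration an entropy between that of a harmonic oscillator and that of a free rotor, closer to the rotor the softer the vibration, while zero-point energy and enthalpy stay harmonic. This treatment gives a 40.7 kcal/mol barrier in free energy (low modes after Grimme, 1 atm) above the reactant at its lowest located minimum at ωB97M-V/def2-TZVP//B3LYP-D3(BJ)/def2-SVP in the gas phase. With the standard state changed, the two treatments give a 40.5 kcal/mol barrier in free energy (harmonic, 1 M) above the reactant at its lowest located minimum at ωB97M-V/def2-TZVP//B3LYP-D3(BJ)/def2-SVP in the gas phase and a 40.7 kcal/mol barrier in free energy (low modes after Grimme, 1 M) above the reactant at its lowest located minimum at ωB97M-V/def2-TZVP//B3LYP-D3(BJ)/def2-SVP in the gas phase.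

The choice of functional and basis set is a separate matter from the kind of energy. Across the same set of structures, the barrier in electronic energy above the reactant at its lowest located minimum in the gas phase, always with the saddle point and the minima on both sides as optimised at B3LYP-D3(BJ)/def2-SVP, comes to 40.4 kcal/mol at B3LYP-D3(BJ)/def2-SVP, 47.7 kcal/mol at M06-2X/6-31G(d), 42.7 kcal/mol at PBE0-D3(BJ)/def2-TZVP, 44.4 kcal/mol at ωB97X-D/def2-TZVP and 43.9 kcal/mol at ωB97M-V/def2-TZVP. Taken one at a time, going from B3LYP-D3(BJ)/def2-SVP to PBE0-D3(BJ)/def2-TZVP//B3LYP-D3(BJ)/def2-SVP, in electronic energy in the gas phase, raises the barrier, counted from the reactant at its lowest located minimum, by 2.3 kcal/mol. Going from B3LYP-D3(BJ)/def2-SVP to ωB97X-D/def2-TZVP//B3LYP-D3(BJ)/def2-SVP, in electronic energy in the gas phase, raises the barrier, counted from the reactant at its lowest located minimum, by 4.0 kcal/mol. Going from B3LYP-D3(BJ)/def2-SVP to M06-2X/6-31G(d)//B3LYP-D3(BJ)/def2-SVP, in electronic energy in the gas phase, raises the barrier, counted from the reactant at its lowest located minimum, by 7.3 kcal/mol.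

The step leads on to the allene and carbon dioxide. The path closes with a reaction energy of -6.3 kcal/mol in electronic energy between the minima at the two ends of the path at ωB97M-V/def2-TZVP//B3LYP-D3(BJ)/def2-SVP in the gas phase. The same path also carries a reaction energy of -8.4 kcal/mol in electronic energy between the minima at the two ends of the path at B3LYP-D3(BJ)/def2-SVP in the gas phase. The step has a reaction energy of -2.7 kcal/mol in electronic energy between the separate, relaxed molecules of the two sides at ωB97M-V/def2-TZVP//B3LYP-D3(BJ)/def2-SVP in the gas phase. The blind forecast of -20.0 kcal/mol for the reaction energy in electronic energy between the separate, relaxed molecules of the two sides at ωB97M-V/def2-TZVP//B3LYP-D3(BJ)/def2-SVP in the gas phase was 17.3 kcal/mol too low.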